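Let us look first at what sits on the reacting atoms in `CS(=O)(=O)[C:9]([CH:8]=[CH2:4])=[CH2:1].CCC[CH:7]=[O:3]>>CCC[C@H:7]1[CH2:4][CH:8]=[C:9](S(C)(=O)=O)[CH2:1][O:3]1`. We see a methylsulfonyl group on C9. That carbon is doubly bonded to the methylene end C1 and singly bonded to C8, and C8 is doubly bonded to the methylene end C4. On the other molecule, C7 carries a propyl group and a hydrogen and is doubly bonded to O3.

To reach the product we draw two new bonds, C4-C7 and C1-O3, and a six-membered ring closes. In the drawing, C8-C9 rises to a double bond, while C4-C8, C9-C1 and C7-O3 each drop to a single bond.

The step drawn here, read from left to right, is a hetero-Diels-Alder reaction of a diene with a heterodienophile.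

What height should we anticipate from the structures alone? The forecaster reasoned that a carbonyl group was a poor dienophile next to an activated alkene. It also reasoned that an electron-poor diene should pair poorly with an electron-poor dienophile. The forecaster concluded that the barrier should stand noticeably above that of a typical activated all-carbon cycloaddition.

For the overall energy, the forecaster argued that losing the strong carbonyl double bond was costly, and that the new carbon-oxygen single bond would only partly compensate. It thought the conjugated vinyl sulfone in the product would help. The step should then be clearly downhill, but less so than a carbon-only case.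

Before we write an energy we fix our terms: the setting, unless another is named: electronic energy, ωB97M-V/def2-TZVP//B3LYP-D3(BJ)/def2-SVP, the gas phase, with a barrier measured from the separated molecules.

How high is the saddle point? The calculation finds a barrier of 23.6 kcal/mol in electronic energy above the separated molecules at ωB97M-V/def2-TZVP//B3LYP-D3(BJ)/def2-SVP in the gas phase. The blind forecast of 27.0 kcal/mol for the barrier in electronic energy above the separated molecules at ωB97M-V/def2-TZVP//B3LYP-D3(BJ)/def2-SVP in the gas phase came out 3.4 kcal/mol too high.

Now we keep the same geometries and ask what the other levels give. With the saddle point and the minima on both sides kept as optimised at B3LYP-D3(BJ)/def2-SVP, the barrier in electronic energy above the separated molecules in the gas phase comes to 18.5 kcal/mol at B3LYP-D3(BJ)/def2-SVP, 16.9 kcal/mol at PBE0-D3(BJ)/def2-SVP, 22.2 kcal/mol at ωB97X-D/def2-SVP, 24.9 kcal/mol at ωB97X-D/def2-TZVP and 23.6 kcal/mol at ωB97M-V/def2-TZVP. We can also take each shift on its own. Going from B3LYP-D3(BJ)/def2-SVP to PBE0-D3(BJ)/def2-SVP//B3LYP-D3(BJ)/def2-SVP, in electronic energy in the gas phase, lowers the barrier, counted from the separated molecules, by 1.6 kcal/mol. Next, going from B3LYP-D3(BJ)/def2-SVP to ωB97X-D/def2-SVP//B3LYP-D3(BJ)/def2-SVP, in electronic energy in the gas phase, raises the barrier, counted from the separated molecules, by 3.7 kcal/mol. Finally, going from B3LYP-D3(BJ)/def2-SVP to ωB97X-D/def2-TZVP//B3LYP-D3(BJ)/def2-SVP, in electronic energy in the gas phase, raises the barrier, counted from the separated molecules, by 6.4 kcal/mol.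

Where does the step lead? We find a reaction energy that comes to -25.6 kcal/mol in electronic energy between the minima at the two ends of the path at ωB97M-V/def2-TZVP//B3LYP-D3(BJ)/def2-SVP in the gas phase. We also have a reaction energy that comes to -23.7 kcal/mol in electronic energy between the minima at the two ends of the path at B3LYP-D3(BJ)/def2-SVP in the gas phase. We write down a reaction energy that comes to -30.3 kcal/mol in electronic energy between the separate, relaxed molecules of the two sides at ωB97M-V/def2-TZVP//B3LYP-D3(BJ)/def2-SVP in the gas phase. On the overall energy, the blind forecast of -21.0 kcal/mol for the reaction energy in electronic energy between the separate, relaxed molecules of the two sides at ωB97M-V/def2-TZVP//B3LYP-D3(BJ)/def2-SVP in the gas phase came out 9.3 kcal/mol too high.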